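`CO[C:1]1=[CH:5][CH:4]=[CH:6]C1.CC(=O)OC[CH:3]=[O:9]`

I start with the drawn atoms. C1 carries the methoxy group and sits in a five-membered carbon ring. C1 is double-bonded to C5, C5 is joined to C4, and C4 is double-bonded to C6. The partner is an aldehyde: C3 is double-bonded to O9 and bears the acetoxymethyl group.

The reaction as drawn is `CO[C:1]1=[CH:5][CH:4]=[CH:6]C1.CC(=O)OC[CH:3]=[O:9]>>CO[C@@:1]12C[C@@H:6]([CH:4]=[CH:5]1)[O:9][C@H:3]2COC(C)=O`.

As drawn, from left to right, this step is a hetero-Diels-Alder reaction of a diene with a heterodienophile.

Now the bonds. C1-C3 forms. C6-O9 forms. C3-O9 drops to a single bond. C1-C5 and C4-C6 each drop to a single bond, and C5-C4 rises to a double bond. At the saddle point the reacting atoms form a ring of six atoms. The transition state is endo, with acetoxymethyl as the reference group.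

I fix the convention before I touch an energy. Energies are given in electronic energy at B3LYP-D3(BJ)/def2-SVP in the gas phase and a barrier is counted from the separated molecules, unless something else is named. The saddle point and the minima on both sides were optimised at B3LYP-D3(BJ)/def2-SVP. Every other level is a single point on those geometries.

So I have three questions. What does going to each other level do to the barrier? How high is the barrier at each level? What happens to the reaction energy?

I take the shifts now. I start with the level whose name stands nearest to the geometry's own. In electronic energy in the gas phase, the change from B3LYP-D3(BJ)/def2-SVP to B3LYP/def2-SVP//B3LYP-D3(BJ)/def2-SVP raises the barrier, counted from the separated molecules, by 10.7 kcal/mol.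

Now I change the name of the method and keep the basis set. In electronic energy in the gas phase, the change from B3LYP-D3(BJ)/def2-SVP to PBE0-D3(BJ)/def2-SVP//B3LYP-D3(BJ)/def2-SVP lowers the barrier, counted from the separated molecules, by 2.2 kcal/mol.

I stay on that basis set for the next name. In electronic energy in the gas phase, the change from B3LYP-D3(BJ)/def2-SVP to ωB97X-D/def2-SVP//B3LYP-D3(BJ)/def2-SVP raises the barrier, counted from the separated molecules, by 3.0 kcal/mol.

The last level has another basis set as well. In electronic energy in the gas phase, the change from B3LYP-D3(BJ)/def2-SVP to M06-2X/def2-TZVP//B3LYP-D3(BJ)/def2-SVP raises the barrier, counted from the separated molecules, by 5.4 kcal/mol.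

Now the barriers themselves, in that same order. At the geometry's own level, the calculation has a 14.8 kcal/mol barrier above the separated molecules, in electronic energy at B3LYP-D3(BJ)/def2-SVP in the gas phase. Then I write down a 25.5 kcal/mol barrier above the separated molecules, in electronic energy at B3LYP/def2-SVP//B3LYP-D3(BJ)/def2-SVP in the gas phase. Next comes a 12.6 kcal/mol barrier above the separated molecules, in electronic energy at PBE0-D3(BJ)/def2-SVP//B3LYP-D3(BJ)/def2-SVP in the gas phase. I note a 17.8 kcal/mol barrier above the separated molecules, in electronic energy at ωB97X-D/def2-SVP//B3LYP-D3(BJ)/def2-SVP in the gas phase. I close this list with a 20.2 kcal/mol barrier above the separated molecules, in electronic energy at M06-2X/def2-TZVP//B3LYP-D3(BJ)/def2-SVP in the gas phase.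

Now the two ends of the step, in the same order again. I begin with a reaction energy of -8.4 kcal/mol between the separate, relaxed molecules of the two sides, in electronic energy at B3LYP-D3(BJ)/def2-SVP in the gas phase. Then comes a reaction energy of 1.6 kcal/mol between the separate, relaxed molecules of the two sides, in electronic energy at B3LYP/def2-SVP//B3LYP-D3(BJ)/def2-SVP in the gas phase. Next I write a reaction energy of -15.7 kcal/mol between the separate, relaxed molecules of the two sides, in electronic energy at PBE0-D3(BJ)/def2-SVP//B3LYP-D3(BJ)/def2-SVP in the gas phase. After that stands a reaction energy of -12.8 kcal/mol between the separate, relaxed molecules of the two sides, in electronic energy at ωB97X-D/def2-SVP//B3LYP-D3(BJ)/def2-SVP in the gas phase. I finish on a reaction energy of -8.5 kcal/mol between the separate, relaxed molecules of the two sides, in electronic energy at M06-2X/def2-TZVP//B3LYP-D3(BJ)/def2-SVP in the gas phase.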